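The forecaster thought of a dipole with two unlike ends as soon as it saw the structures. The reaction in full is `Fc1ccc([C:3]#[N+:1][CH2-:4])cc1.CN(C)C(=O)[C:7]#[CH:6]>>CN(C)C(=O)[C:7]1=[CH:6][CH2:4][N:1]=[C:3]1c1ccc(F)cc1`. The step drawn here, read from left to right, is a 1,3-dipolar cycloaddition of a nitrile ylide to an alkyne. Partner A is `[CH2-:4][N+:1]#[C:3]c1ccc(F)cc1`, which bears N1, C3 and C4, and partner B is `[CH:6]#[C:7]C(=O)N(C)C`, which bears C6 and C7. In partner A the fluorophenyl ring stands on C3, C3 is bonded to N1, and N1 is bonded to C4, which bears the formal negative charge while N1 bears the formal positive one. In partner B, C6 is the terminal alkyne carbon and C7 carries the dimethylamide group. Two bonds form, C3-C7 and C4-C6. The product as drawn holds a five-membered ring.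

The forecaster reasoned that C4 would carry the negative charge and be the nucleophilic end, which is probably mistaken, as the nucleophilic end of such a nitrile ylide is usually the nitrile carbon, here C3. On that probably mistaken premise, it reasoned that C3 would be the electrophilic end. The forecaster expected C6 to accept the attack because the negative charge could then spread through C7 onto the carbonyl oxygen. It expected C4-C6 to be the shorter of the two new bonds at the transition state because, on its premise about C4, that bond would carry the main nucleophilic attack. It expected C3-C7 to be the longer one because C3, on the same premise, would be the less reactive end and C7 the less electrophilic alkyne carbon. The forecaster judged the dipole very reactive and the alkyne a good acceptor, so it expected a small frontier gap and a low barrier from the complex of the two partners. It reasoned that so nucleophilic a dipole should reach the transition state early, with both new bonds still long.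

What has to be known to test all this? A height, two lengths and a measure of how far the bonds have come. A prior question comes before those: does the path stop anywhere on the way? The path runs in one stage.

Heights need a convention, and here it is: unless the sentence names something else, read every energy as electronic energy at ωB97M-V/def2-TZVP on geometries from B3LYP-D3(BJ)/def2-SVP in the gas phase and every barrier as measured from the complex of the two partners. With that fixed, how high is the saddle point? In the calculation, on the geometries optimised at B3LYP-D3(BJ)/def2-SVP, the saddle point's and those of the minima on both sides, the barrier in electronic energy above the complex of the two partners in the gas phase comes to 5.8 kcal/mol at B3LYP-D3(BJ)/def2-SVP, 6.0 kcal/mol at B3LYP-D3(BJ)/def2-TZVP, 8.1 kcal/mol at M06-2X/6-311+G(d,p), 8.6 kcal/mol at ωB97X-D/def2-TZVP and 7.5 kcal/mol at ωB97M-V/def2-TZVP. The blind forecast of 7.0 kcal/mol for the barrier in electronic energy above the complex of the two partners at ωB97M-V/def2-TZVP//B3LYP-D3(BJ)/def2-SVP in the gas phase came out 0.5 kcal/mol too low, which counts as a hit.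

What does the other side of the saddle point hold? The calculation closes the path with a reaction energy that comes to -91.8 kcal/mol between the minima at the two ends of the path, in electronic energy at ωB97M-V/def2-TZVP//B3LYP-D3(BJ)/def2-SVP in the gas phase.

An energy says nothing on geometry. The lengths come next, one bond at a time. The optimised structure has C3-C7 at 2.52 Å at the transition state. The forecast of 2.75 Å for C3-C7 came out 0.23 Å too long. The second new bond stands as C4-C6 at 2.45 Å. The forecast of 2.20 Å for C4-C6 came out 0.25 Å too short. The yardstick for these two bonds lies in the product: C3-C7 at 1.49 Å at the product end of the path and C4-C6 at 1.50 Å.

Lengths alone leave open what the electrons are doing. Two definitions are needed for that question: by bond order is meant the Wiberg bond order in the IAO basis, by charge the IAO charge, at B3LYP-D3(BJ)/def2-SVP. Which way has charge gone at the saddle point? Partner A has given up 0.15 e of charge at the transition state, and partner B has taken up 0.15 e of charge at the transition state.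

Which pairing of frontier orbitals is the closer one? The gap from the HOMO of partner B to the LUMO of partner A at B3LYP-D3(BJ)/def2-SVP, 5.2 eV, is larger than the gap from the HOMO of partner A to the LUMO of partner B at B3LYP-D3(BJ)/def2-SVP, 4.6 eV. Two of the orbital levels are the HOMO of partner A at -5.5 eV at B3LYP-D3(BJ)/def2-SVP and the LUMO of partner B at -0.9 eV at B3LYP-D3(BJ)/def2-SVP.

And what does reaching the saddle point cost each partner? The electronic distortion energy of partner B at B3LYP-D3(BJ)/def2-SVP in the gas phase, 4.5 kcal/mol, is smaller than that of partner A, 10.2 kcal/mol. Set against that cost is an electronic interaction energy of -17.8 kcal/mol between the two distorted partners at the transition state at B3LYP-D3(BJ)/def2-SVP in the gas phase.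

How much of the bonding has changed at the saddle point? The structure carries C3-C7 with a bond order of 0.15 at the transition state and C4-C6 with a bond order of 0.22. Among the bonds already present in the reactants, it has C7-C6 with a bond order of 2.61 and C4-N1 with a bond order of 1.44. A bond order needs its end points for scale. Measured that way, C3-C7 stands at 14% of its change in bond order, and C4-C6 stands at 21% of its change in bond order. The two forming bonds have made 18% of their change in bond order on average, with a synchronicity of 0.79 at the transition state beside it. Where on the path, then, does the saddle point stand? The blind forecast that the transition state would be early holds: this is an early transition state.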